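`CO[C:4](OC)=[C:5]=O.C[C:7]#[CH:8]>>CO[C:4]1(OC)[C:5](=O)[CH:8]=[C:7]1C`

`COC[C:4](COC)=[C:5]=O.C[C:7]#[CH:8]>>COC[C:4]1(COC)[C:5](=O)[CH:8]=[C:7]1C`

As drawn, from left to right, either reaction is a [2+2] cycloaddition of a ketene with an alkyne to a cyclobutenone.

The single change between the two structures lies on C4 of the ketene. In the methoxy member, C4 bears two methoxy groups, each joined to it through its oxygen atom; in the methoxymethyl member, C4 bears two methoxymethyl groups, each joined to it through its methylene carbon. The varied group thus stands directly on an atom that gains a bond. The rest of the drawing is common to both reactions. In each ketene, C4 is doubly bonded to C5, and C5 is doubly bonded to the ketene oxygen. The partner in both reactions is propyne, with its methyl group on C7 and its terminal hydrogen on C8. Two bonds form, C4-C7 and C5-C8, and no bond breaks outright as drawn. C4-C5 drops to a single bond, and C8-C7, a triple bond in propyne, stands as a double bond in the product. Each product is a four-membered carbon ring holding a ketone and one ring double bond. In that ring, C5 is the ketone carbon, C8 carries the hydrogen, C7 carries the methyl group, and C4 holds both varied groups.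

A gap is called only where it is larger than 1.0 kcal/mol; a barrier means, for both members, the height above the separated molecules; every barrier below is an electronic energy in the gas phase; the geometries come from B3LYP-D3(BJ)/def2-SVP for both levels.

The barriers at M06-2X/def2-TZVP are 12.4 kcal/mol for the methoxy member and 29.9 kcal/mol for the methoxymethyl member, a gap of 17.5 kcal/mol with the methoxy member as the lower.

For the methoxy member the barrier at ωB97M-V/def2-TZVP is 13.0 kcal/mol, for the methoxymethyl member it is 28.5 kcal/mol: the two lie 15.5 kcal/mol apart, and the methoxy member has the lower barrier.

Going from M06-2X/def2-TZVP to ωB97M-V/def2-TZVP, the barrier of the methoxy member moves by +0.6 kcal/mol, that of the methoxymethyl member by -1.4 kcal/mol: the gap (the methoxymethyl member's barrier less the methoxy member's) goes from +17.5 kcal/mol to +15.5 kcal/mol and so moves by 2.0 kcal/mol.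

Across 68 counted pairs of 57 reactions in this class, a gap moves by 0.5 kcal/mol in the median where a barrier moves by 0.6 kcal/mol (sizes alone), and by 1.2 kcal/mol or less in eight pairs of ten; the order that is called at M06-2X/def2-TZVP, in 56 pairs, stands at ωB97M-V/def2-TZVP in 56, is turned round in none and is too close to call in none; this pair is one of those counted.

For a further pair of this class, the gap at M06-2X/def2-TZVP carries over to ωB97M-V/def2-TZVP as it is, within 1.2 kcal/mol in eight cases of ten; a single barrier moves further, though by less than twice as much: 0.6 kcal/mol in the median against 0.5 kcal/mol; these numbers leave aside how near either level comes to the truth.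

For this pair the gap's move is 2.0 kcal/mol: beyond the 1.2 kcal/mol of eight in ten; the order of the two holds, with the methoxy member the lower at M06-2X/def2-TZVP as at ωB97M-V/def2-TZVP.

How often such an estimate holds was counted on some computed cases of the class; for further cases it may hold less often.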